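`[CH:7]#[N+:2][NH-:9].C[C:5](C=O)=[CH2:4]`

Bonds to make: C7-C5 forms, joining the carbon end of one molecule to the substituted carbon of the other, and N9-C4 forms, joining the nitrogen end to the methylene end. No bond breaks outright. Among the bonds already there, C7-N2 drops from a triple to a double bond, and C5-C4 drops to a single bond.

Whole reaction for the record: `[CH:7]#[N+:2][NH-:9].C[C:5](C=O)=[CH2:4]>>C[C@:5]1(C=O)[CH:7]=[N:2][NH:9][CH2:4]1`.

One partner is `[CH:7]#[N+:2][NH-:9]`, a chain of three heavy atoms. C7 carries one hydrogen and is triple-bonded to N2, which has the formal plus charge. N2 is singly bonded to N9, which carries one hydrogen and the formal minus charge.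

The other partner is `C[C:5](C=O)=[CH2:4]`, an unsaturated aldehyde. Its carbon-carbon double bond runs between C5 and C4. C4 is a bare methylene end, with only two hydrogens on it. C5 has no hydrogen: it bears a methyl group and the formyl group, so both substituents sit on the same carbon of the double bond.

The product is `C[C@:5]1(C=O)[CH:7]=[N:2][NH:9][CH2:4]1`, a neutral ring of five atoms, read round as C5, C7, N2, N9, C4. The formal charges are gone. The ring's one double bond lies between C7 and N2, and C7 still has its hydrogen. N9 still has its hydrogen too, as an N-H group in the ring between N2 and C4. C4 is now a ring methylene group. The methyl and formyl groups both stay on C5, outside the ring. C5 now has four carbon neighbours, and it is drawn with a defined configuration. The formyl group is unchanged as drawn.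

In the transition state the formyl group is s-trans to the C5-C4 double bond, and the reacting atoms form a ring of five atoms.

33 reactions that we have computed ourselves make up a card of this reaction's class: each, as drawn, a 1,3-dipolar cycloaddition of a nitrile imine to an alkene, each with a path that joins its two ends; all of them are computed here along the path that bonds the substituted carbon of the alkene to the carbon end of the dipole, and pair a nitrile imine with a 1,1-disubstituted alkene, allene, a doubly activated cyclic alkene or a doubly activated open-chain alkene. A barrier counts from the separated molecules; all energies are electronic, at ωB97M-V/def2-TZVP//B3LYP-D3(BJ)/def2-SVP in the gas phase. From 3.4 kcal/mol to 11.7 kcal/mol run the middle eight tenths of the card's barriers; the median of all is 7.8 kcal/mol. The card's test on itself: each member is left out in turn and given the median of the others; the mean absolute error is 3.2 kcal/mol, and 39% of the estimates lie within two kcal/mol. Made without this reaction, the estimate is 8.0 kcal/mol. Its calculated barrier is 5.9 kcal/mol. Against the card's middle eight tenths this barrier lies inside the span. The estimate came out 2.1 kcal/mol too high, a miss smaller than the card's mean error of 3.2 kcal/mol. At the saddle point, C7-C5: between 2.29 Å and 2.45 Å in eight of ten of the card's reactions, 2.34 Å by the card's estimate, 2.39 Å in the calculation; N9-C4: between 2.18 Å and 2.43 Å in eight of ten of the card's reactions, 2.36 Å by the card's estimate, 2.26 Å in the calculation. As judged by how far its bonds have changed, the saddle point is early.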